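Two groups flank the reacting atoms in `CC(C)C[CH2:4][C:5][O:7]C>>CC(C)C/[CH:4]=[CH:5]/[O:7]C`: a methoxy group on C5 and an isobutyl group on C4. The step drawn here, read from left to right, is a 1,2-shift of hydrogen in a singlet carbene.

The reactant `C[O:7][C:5][CH2:4]CC(C)C` is an open chain with no formal charge on any atom. C5 is the carbene carbon: as drawn it has two neighbours, O7 of the methoxy group and C4, and it carries no hydrogen. O7 is joined to C5 by a single bond, and the methyl group of the methoxy unit stands on the other side of O7. C4 is a methylene carbon. It bears two hydrogens, the named H4 and one unnamed hydrogen, and its remaining bond runs to the methylene end of the isobutyl group. From there the chain reaches a branching carbon that carries two methyl groups, two bonds away from C4. The isobutyl group and the methyl group on O7 are drawn alike on both sides of the arrow.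

H4 is the atom that changes carbon. H4-C4 breaks and H4-C5 forms, in the same step. C4-C5 rises to a double bond. The product `C[O:7]/[CH:5]=[CH:4]/CC(C)C` is an alkene: C5 now bears the former H4 and the methoxy group, C4 bears its one remaining hydrogen and the isobutyl group, and these two groups stand on opposite sides of the double bond as drawn.

Geometries from B3LYP-D3(BJ)/def2-SVP; on them electronic energies in the gas phase, barriers from the reactant at its lowest located minimum. From B3LYP/def2-SVP to B3LYP-D3(BJ)/def2-SVP this step's barrier goes from 19.8 kcal/mol to 20.0 kcal/mol: by +0.2 kcal/mol. For that change the class's median is +0.3 kcal/mol over 117 steps computed alike; eight of ten lie between 0.0 kcal/mol and +1.3 kcal/mol; this step lies inside that span. A small median move, +0.3 kcal/mol: what counts on a next step of this class computed alike is the allowance, 1.0 kcal/mol around the barrier at B3LYP/def2-SVP with the median added: it held in eight of ten or more of these steps. For this step too the sum came within the allowance: 20.1 kcal/mol, 0.1 kcal/mol from its barrier at B3LYP-D3(BJ)/def2-SVP; with nothing added the two barriers lie 0.2 kcal/mol apart; this step is itself among the 117 steps counted.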